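`C=[C-:5][N@@H+:2](N)[CH:1]=C`

Let us draw the ring on the board: three atoms, C5, N2 and C1. In the reactant `C=[C-:5][N@@H+:2](N)[CH:1]=C` N2 is the corner that holds the other two. It carries a formal positive charge, a hydrogen and an amino group, and it is bonded both to C5, the carbon with the formal negative charge and a terminal methylene group, and to C1, the inner carbon of a vinyl group. C5 and C1 are neighbours through N2 and have no bond to each other.

In the product `C=[C:5]([CH:1]=C)[NH:2]N` the vinyl group has moved over. C5-C1 forms, N2-C1 breaks, and the formal charges are gone. N2 stays on C5 and keeps its hydrogen and its amino group, and the carbon skeleton is now a chain of four atoms with two double bonds. The whole event is the walk of one carbon from nitrogen to the carbon next door, and the three reacting atoms close the triangle on the way.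

So we write our questions beside the triangle. How high is the climb? Where on the path does the transition state lie? And do the two bonds at C1 change together, or one after the other?

We need two conventions for what comes next. For the bonds, bond orders are Wiberg bond orders in the IAO basis. For the energies, energies are given in electronic energy at B3LYP-D3(BJ)/def2-SVP in the gas phase, unless something else is named, and a barrier is counted from the minimum at the reactant end of the path.

Now we walk from the reactant end and look at the triangle on the way up, at the side between the two carbons and the side from nitrogen to the vinyl carbon. The calculation finds that 26% into the stretch of the path in which the bonds change, the electronic energy at B3LYP-D3(BJ)/def2-SVP in the gas phase stands at 13.8 kcal/mol above the minimum at the reactant end of the path; C5-C1 is 1.84 Å long (bond order 0.44), N2-C1 is 1.51 Å long (0.84).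

Where is the top from here? According to the calculation, the transition state comes at 31% of the stretch of the path in which the bonds change. For the climb itself the calculation gives a barrier of 14.4 kcal/mol in electronic energy above the minimum at the reactant end of the path at B3LYP-D3(BJ)/def2-SVP in the gas phase. With the second method on the same geometries it gives a barrier of 19.2 kcal/mol in electronic energy above the minimum at the reactant end of the path at ωB97M-V/def2-TZVP//B3LYP-D3(BJ)/def2-SVP in the gas phase.

Beyond the top we keep our eyes on the same two sides of the triangle and ask what is left of the link between C1 and its old partner. By the calculation, 51% into the stretch of the path in which the bonds change, the electronic energy at B3LYP-D3(BJ)/def2-SVP in the gas phase stands at 4.0 kcal/mol above the minimum at the reactant end of the path; C5-C1 is 1.56 Å long (bond order 0.90), N2-C1 is 1.67 Å long (0.50).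

That leaves the question of sequence at C1, the atom that has to trade one partner for another. The calculation finds that along the path C5-C1 changes before N2-C1.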